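Notes to self on this step. Start at the reactant end of the path, where no bond has begun to change, and keep the drawing in view: `COC(=O)c1ccc([C@H:3]2[CH:1]=[C:9](C(F)(F)F)[O:8]2)cc1>>COC(=O)c1ccc(/[CH:3]=[CH:1]/[C:9](C(F)(F)F)=[O:8])cc1`. The step drawn here, read from left to right, is a four-electron ring opening of a 2H-oxete.

The left-hand structure, `COC(=O)c1ccc([C@H:3]2[CH:1]=[C:9](C(F)(F)F)[O:8]2)cc1`, is a four-membered ring of three carbons and one oxygen, with one double bond in the ring. Walk round it by label: C3, then C1, then C9, then O8, and back to C3. C3 is the saturated ring carbon and the stereocentre as drawn. It carries one hydrogen and an aryl ring, a benzene ring with a methyl ester group para to C3. C1 is a ring carbon of the double bond, with one hydrogen on it and no other group. C9 is the other end of that double bond. It carries the trifluoromethyl group and is bonded to O8. O8 is the ring oxygen, linking C9 and C3, and bears no group of its own.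

The right-hand structure, `COC(=O)c1ccc(/[CH:3]=[CH:1]/[C:9](=[O:8])C(F)(F)F)cc1`, is open-chain, an enone. The aryl ring is still on C3, C3 is doubly bonded to C1, and C1 is singly bonded to C9. C9 is now a ketone carbon, with O8 as its carbonyl oxygen and the trifluoromethyl group still attached. The double bond is drawn trans, with the aryl ring on C3 and C9 on C1 on opposite sides. The stereocentre at C3 is gone.

Now the bookkeeping, atom by atom. O8-C3 breaks, and that opens the ring. Among the neighbours that stay bonded, O8-C9 rises to a double bond, C1-C3 rises to a double bond, and C9-C1 drops to a single bond. So the carbon-carbon double bond moves along the chain and the oxygen ends up as a carbonyl oxygen. Nothing migrates: the hydrogens stay on C3 and C1, the aryl ring stays on C3, and the trifluoromethyl group stays on C9. The ester group on the aryl ring is drawn alike on both sides.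

At B3LYP-D3(BJ)/def2-SVP in the gas phase: electronic energies, counted from the minimum at the reactant end of the path; a bond's progress is the share made of its change in Wiberg bond order between the path's two ends. The barrier comes to 15.9 kcal/mol, the reaction energy to -33.0 kcal/mol. The saddle point has O8-C3 at 1.98 Å (bond order 0.49). The 237 steps of its class, computed alike, have a median of 49% for how far the breaking bond has come at the saddle point, and eight of ten lie between 45% and 58%; here it is 49%: this step lies inside that span. Cut in two at their median reaction energy, -27.4 kcal/mol, these steps part so: the more downhill half has its saddle points at a median of 48%, the other half at 51%: 3 points apart, the more downhill half the less far along, but step by step the tie is weak (a correlation of +0.34 between reaction energy and progress; under +0.50): in this class the two halves do not part clearly; this step is of the more downhill half. Three classes computed alike, in the order of their median reaction energies, each with that median and with the median of how far the bonds have come at its saddle points: 40 steps of the kind an addition of a singlet carbene to an alkene (cyclopropanation): -47.4 kcal/mol, 34%; this step's own class, 237 steps: -27.4 kcal/mol, 49%; 381 steps of the kind a [1,7]-sigmatropic hydrogen shift: -0.7 kcal/mol, 50%. Within 9 points of the median of this step's class: there lie eight of ten or more of its steps, and so much a next step of the class has to allow for.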